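Which bonds change in this step, and how high is its barrier?

Start with the drawing, `CC(C)/[CH:8]=[S+:9]/[O-:6].C1CC1[CH:3]=[CH2:5]>>CC(C)[C@H:8]1[S:9][O:6][C@H:3](C2CC2)[CH2:5]1`: an isopropyl group sits on C8, the carbon bonded to S9, and a cyclopropyl group sits on C3, the alkene carbon bonded to C5.

The step drawn here, read from left to right, is a 1,3-dipolar cycloaddition of a sulfine (a thiocarbonyl oxide) to an alkene.

This sulfine has two forms, and this step starts from the one with the larger group on carbon across from the oxygen; its barrier and reaction energy count from that form alone.

In the sulfine `CC(C)/[CH:8]=[S+:9]/[O-:6]`, C8 also carries one hydrogen, S9 carries a formal positive charge, and O6, bonded to S9, carries a formal negative charge. The alkene `[CH2:5]=[CH:3]C1CC1` has two hydrogens on C5, its methylene end, and one on C3. Two bonds form between the partners: C8-C5 joins the sulfur-bearing carbon to the methylene end, and O6-C3 joins the oxygen to the cyclopropyl-bearing carbon. C8-S9 drops to a single bond, and C5-C3 drops to a single bond. The product `CC(C)[C@@H:8]1[CH2:5][C@@H:3](C2CC2)[O:6][S:9]1` is a five-membered ring running C8, S9, O6, C3, C5, with no formal charge on S9 or O6. The transition state is exo.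

Every barrier is taken from the separated molecules; barriers are told in electronic energy, at B3LYP-D3(BJ)/def2-SVP; no structure was relaxed in a solvent model: each such model acts on the gas-phase geometries as they are.

This step's barrier stands at 7.7 kcal/mol in the gas phase and at 9.5 kcal/mol in a conductor-like polarizable continuum model of acetonitrile, and the shift is +1.8 kcal/mol.

In the class as counted, 492 steps, eight of ten shifts lie from +1.2 kcal/mol to +3.6 kcal/mol, around a median of +2.5 kcal/mol; this step, itself counted, lies within that span.

As for a further step of this class, add 2.5 kcal/mol to the value in the gas phase, and the result estimates that step's barrier in the conductor-like model of acetonitrile; the margin that goes with the estimate is 1.3 kcal/mol, the farthest that the span runs from its median; the margin speaks of the shift alone and leaves open whether the continuum model is right; more than half of the median shift is margin here (1.3 kcal/mol of 2.5 kcal/mol): the direction carries to a further step, the size much less so.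

Carried out on this step, the rule gives 7.7 kcal/mol plus 2.5 kcal/mol, that is 10.2 kcal/mol; in the conductor-like model of acetonitrile the calculation finds 9.5 kcal/mol, and that leaves 0.7 kcal/mol, inside the margin; had nothing been added, 1.8 kcal/mol would lie between the two. The def2-SVP basis is too small for the bonds of oxidised sulfur. B3LYP-D3(BJ)/def2-SVP puts this step's gas-phase barrier too low: on the same geometries ωB97M-V/def2-TZVP gives 18.8 kcal/mol.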